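Look at the drawing with me and read the groups off it: `C[C:1]#[N+:8][N-:5]c1ccc(C#N)cc1.N#CC[N:3]=[CH2:9]>>C[C:1]1=[N:8][N:5](c2ccc(C#N)cc2)[CH2:9][N:3]1CC#N`. Partner A is `C[C:1]#[N+:8][N-:5]c1ccc(C#N)cc1`, which bears C1, N5 and N8, and partner B is `[CH2:9]=[N:3]CC#N`, which bears N3 and C9. What sits on the reacting atoms? In partner A, C1 carries a methyl group and is triply bonded to N8, which bears a formal positive charge. N5 bears a formal negative charge and carries a phenyl ring with a cyano group in the para position. Now partner B. N3 carries a methylene group that ends in a cyano group, and it is doubly bonded to C9, a bare methylene end.

The step drawn here, read from left to right, is a 1,3-dipolar cycloaddition of a nitrile imine to an imine.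

What has to change? You need two new bonds, C1-N3 and N5-C9. No bond breaks in the drawing. N3-C9 drops to a single bond, and C1-N8 is drawn double in the product. The product holds a five-membered ring. That leaves you with some open questions. How long are the new bonds at the saddle point? How far has each one come there? Which partner gives electrons to which? What does it cost to bend each partner into shape? And how high is the climb?

Take the saddle point, which has a single imaginary frequency of 292i cm-1. How long are the new contacts? The optimised structure has lengths of 2.15 Å for C1-N3 and 2.35 Å for N5-C9 at the transition state. Bond orders are Wiberg bond orders in the IAO basis and charges are IAO charges, at B3LYP-D3(BJ)/def2-SVP. How far has each bond come? C1-N3 has made 24% of its change in bond order at the transition state, and N5-C9 has made 20% of its change in bond order. What about the two multiple bonds of the partners? Here you find a bond order of 2.14 for C1-N8 and a bond order of 1.72 for N3-C9. So where does this point lie between reactant and product? The saddle point is early, and along the path the bonds change in one stage.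

Now you need energies. Unless the sentence names something else, read every energy as free energy (low modes after Grimme, 1 M) at ωB97M-V/def2-TZVP on geometries from B3LYP-D3(BJ)/def2-SVP in the gas phase and every barrier as measured from the complex of the two partners.

Which way do the electrons go? Compare the frontier orbitals of the two partners: the gap from the HOMO of partner B to the LUMO of partner A at B3LYP-D3(BJ)/def2-SVP, 6.3 eV, is larger than the gap from the HOMO of partner A to the LUMO of partner B at B3LYP-D3(BJ)/def2-SVP, 4.6 eV. And the price of bending them? In the calculation, the electronic distortion energy of partner B at B3LYP-D3(BJ)/def2-SVP in the gas phase, 2.8 kcal/mol, is smaller than that of partner A, 12.3 kcal/mol. Next comes an electronic interaction energy of -19.1 kcal/mol between the two distorted partners at the transition state at B3LYP-D3(BJ)/def2-SVP in the gas phase.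

How high is the climb, then? The calculation gives a 13.8 kcal/mol barrier at ωB97M-V/def2-TZVP//B3LYP-D3(BJ)/def2-SVP in the gas phase, in free energy (low modes after Grimme, 1 M), above the complex of the two partners. And where does the step end? The path closes with a reaction energy of -44.9 kcal/mol at ωB97M-V/def2-TZVP//B3LYP-D3(BJ)/def2-SVP in the gas phase, in free energy (low modes after Grimme, 1 M), between the minima at the two ends of the path.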